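As drawn, the step is `Brc1ccc([C:8](=[O:5])/[CH:6]=[CH:7]\[O:1][SiH3:4])cc1>>Brc1ccc(/[C:8]([O:5][SiH3:4])=[CH:6]/[CH:7]=[O:1])cc1`. On the left the silyl group sits on O1, and O1 is bonded to C7, which carries a double bond to C6. C6 is joined to C8, and C8 bears the ketone oxygen O5 and the para-bromophenyl ring. As drawn, from left to right, this step is a 1,5-shift of a silyl group between the two oxygens of a silyl enol ether of a 1,3-dicarbonyl compound. The new bond is O5-Si4, and O1-Si4 breaks in the same step. In the drawn product C8-C6 has risen to a double bond, C7-O1 has risen to a double bond, O5-C8 has dropped to a single bond and C6-C7 has dropped to a single bond. The chain now ends in an aldehyde at C7.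

The forecaster reasoned that the cis enol ether kept O1 and O5 on the same side of the chain, so that silicon could reach O5 without any bond rotation. The forecaster pictured silicon as roughly pentacoordinate on its way across. The forecaster reasoned that silicon would tolerate such a hypervalent arrangement and that the oxygens would be good partners. The forecaster expected a barrier below that of a hydrogen shift of the same topology since the forecaster thought of silicon bonds as long and polarizable. The forecaster judged the two sides to be close in energy. Giving up the aryl ketone conjugation for an aldehyde and a styrene-like alkene should cost a little. Placing the silyl group on the more substituted oxygen should cost a little further. The forecaster concluded that the product should lie above the reactant.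

From here on, the level is ωB97M-V/def2-TZVP//B3LYP-D3(BJ)/def2-SVP in the gas phase and the energies are given in electronic energy, unless something else is named; a barrier is counted from the reactant at its lowest located minimum. The climb to the saddle point is a barrier in electronic energy above the reactant at its lowest located minimum at ωB97M-V/def2-TZVP//B3LYP-D3(BJ)/def2-SVP in the gas phase that comes to 5.8 kcal/mol. The blind forecast of 19.0 kcal/mol for the barrier in electronic energy above the reactant at its lowest located minimum at ωB97M-V/def2-TZVP//B3LYP-D3(BJ)/def2-SVP in the gas phase came out 13.2 kcal/mol too high.

How much does that figure depend on the method? The same geometries can be taken through several levels. In the calculation, with the saddle point and the minima on both sides kept as optimised at B3LYP-D3(BJ)/def2-SVP, the barrier in electronic energy above the reactant at its lowest located minimum in the gas phase comes to 5.5 kcal/mol at B3LYP-D3(BJ)/def2-SVP, 4.8 kcal/mol at B3LYP-D3(BJ)/6-31G(d), 5.9 kcal/mol at B3LYP-D3(BJ)/def2-TZVP and 5.8 kcal/mol at ωB97M-V/def2-TZVP. Two of these can be set beside the level of the geometries. Set against B3LYP-D3(BJ)/def2-SVP, B3LYP-D3(BJ)/6-31G(d)//B3LYP-D3(BJ)/def2-SVP moves the barrier, counted from the reactant at its lowest located minimum, by 0.7 kcal/mol, which counts as about the same, both in electronic energy in the gas phase. Set against B3LYP-D3(BJ)/def2-SVP, B3LYP-D3(BJ)/def2-TZVP//B3LYP-D3(BJ)/def2-SVP moves the barrier, counted from the reactant at its lowest located minimum, by 0.4 kcal/mol, which counts as about the same, both in electronic energy in the gas phase.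

Where does the step lead? The silyl group has reached O5, and the aldehyde stands free. The path has a reaction energy of 0.9 kcal/mol in electronic energy between the minima at the two ends of the path at B3LYP-D3(BJ)/def2-SVP in the gas phase. The step shows a reaction energy of 1.3 kcal/mol in electronic energy between the minima at the two ends of the path at ωB97M-V/def2-TZVP//B3LYP-D3(BJ)/def2-SVP in the gas phase. The molecules have a reaction energy of 1.3 kcal/mol in electronic energy between the separate, relaxed molecules of the two sides at ωB97M-V/def2-TZVP//B3LYP-D3(BJ)/def2-SVP in the gas phase. The blind forecast of 2.0 kcal/mol for the reaction energy in electronic energy between the separate, relaxed molecules of the two sides at ωB97M-V/def2-TZVP//B3LYP-D3(BJ)/def2-SVP in the gas phase came out 0.7 kcal/mol too high, which counts as a hit.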